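Which bonds change in the step `C[C:4](N)([CH2:1]O)[CH2:8][O:7]N>>C[C:4](N)([O:7]N)[CH2:8][CH2:1]O`, and what is its barrier? Sorted by what happens to the bonds, this step stands with steps that start from one molecule, from two public data sets, recomputed alike, in which likewise a carbon-carbon bond forms, a carbon-oxygen bond forms, a carbon-carbon bond breaks and a carbon-oxygen bond breaks. Membership goes by the changing bonds and by which of them share an atom, not by what else the molecule bears; the largest member has 10 non-hydrogen atoms.

C8-C1 and C4-O7 have to be made; C4-C1 and C8-O7 have to be broken. Each of these four bonds ends at C4 or at C8, and C1 and O7 are the two atoms that change their carbon partner. The reactant is an open-chain molecule built round C4, a carbon with four non-hydrogen neighbours and no hydrogen: a methyl group, an amino group, the methylene carbon C1 and the methylene carbon C8. C1 carries a hydroxyl group. C8 carries O7, and O7 carries a second amino group, whose nitrogen is bonded directly to that oxygen. At the saddle point C1, C4, C8 and O7 form a ring of four atoms. The product is open-chain as well, with two new bonds: C4 now bears O7, and with it the aminooxy group, beside its amino group, methyl group and C8, while C8 now bears C1, which gives a two-carbon chain ending in the hydroxyl group.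

Counted from the minimum at the reactant end of the path: electronic energies, gas phase, geometries from B3LYP-D3(BJ)/def2-SVP throughout. From M06-2X/def2-TZVP to ωB97M-V/def2-TZVP this step's barrier goes from 83.9 kcal/mol to 83.3 kcal/mol: by -0.6 kcal/mol. In its class, 95 steps computed alike, the same change comes to -1.0 kcal/mol in the median and to between -2.8 kcal/mol and -0.1 kcal/mol in eight of ten: this step lies inside that span. Here the allowance outweighs the class's median move, -1.0 kcal/mol; take the barrier at M06-2X/def2-TZVP of a next step computed alike and add the median of its class; the barrier at ωB97M-V/def2-TZVP should lie within 1.8 kcal/mol of that: the sum lay that near in eight of ten or more of the steps counted. If nothing is added, this step's barrier at M06-2X/def2-TZVP is 0.6 kcal/mol off the one at ωB97M-V/def2-TZVP; once the median is added the distance is 0.4 kcal/mol (the sum: 82.9 kcal/mol): within the allowance. This step is one of the 95 steps counted.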